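`Fc1ccccc1-c1ccc[n:4][c:2]1[N:7]=[N+:9]=[N-:5]`

At the reactant end of the path the molecule is a pyridine ring with two substituents on neighbouring carbons: an azide group, joined through N7 to C2, and a fluorophenyl group on the next ring carbon. C2 is also bonded to the ring nitrogen N4. The azide chain runs from C2 through N7 and N9 to N5, with a formal positive charge on N9 and a formal negative charge on N5. Drawn with labels, the reaction is `Fc1ccccc1-c1ccc[n:4][c:2]1[N:7]=[N+:9]=[N-:5]>>Fc1ccccc1-c1ccc[n:4]2[n:5][n:9][n:7][c:2]12`. As drawn, from left to right, this step is an azide-tetrazole ring closure. The drawn product carries a five-membered ring of four nitrogens and one carbon, fused to the six-membered ring, and the fluorophenyl group stays on its carbon. No bond breaks in the drawing: the chain stays attached at C2, and its three nitrogens stay linked to one another. The one bond that forms is N4-N5, which joins the ring nitrogen to the far end of the azide chain. By bond order is meant the Wiberg bond order in the IAO basis, by charge the IAO charge. In these terms the order of C2-N7 goes up and the order of N9-N5 goes down.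

Several things are open from the structures alone. How high is the barrier to this ring closure? Where on the path does the transition state lie? Do the bonds change in one stage, or one after the other? Barriers are counted from the minimum at the reactant end of the path; unless something else is named they are given in electronic energy, in the gas phase, at B3LYP-D3(BJ)/def2-SVP.

The distance to follow is the gap between N4 and N5, the two atoms of the new bond. On the climb, the atoms stand as follows: 23% into the stretch of the path in which the bonds change, the electronic energy at B3LYP-D3(BJ)/def2-SVP in the gas phase stands at 17.8 kcal/mol above the minimum at the reactant end of the path; N4-N5 is 2.23 Å long (bond order 0.22). The next place to look is the top of the path. The transition state lies at 45% of the stretch of the path in which the bonds change. The climb to this saddle point comes out as a barrier of 19.4 kcal/mol in electronic energy above the minimum at the reactant end of the path at B3LYP-D3(BJ)/def2-SVP in the gas phase. Beside it stands a barrier of 19.7 kcal/mol in electronic energy above the minimum at the reactant end of the path at ωB97M-V/def2-TZVP//B3LYP-D3(BJ)/def2-SVP in the gas phase. What is the position of this transition state among the bond changes? Judged by how far the bond changes have come, the transition state is early. And how do the changing bonds move along the path? Along the path the bonds change in one stage. What of the new bond on its own? N4-N5 reaches half of its change at 60% of the stretch of the path in which the bonds change.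

Past the saddle point, the atoms to look at are again N4 and N5, now as members of the new ring. 97% into the stretch of the path in which the bonds change, the electronic energy at B3LYP-D3(BJ)/def2-SVP in the gas phase stands at 3.6 kcal/mol above the minimum at the reactant end of the path; N4-N5 is 1.45 Å long (bond order 1.08). The point at 97% of that stretch is not the path's end: its energy stands 4.9 kcal/mol above the minimum at the product end of the path. The step has a reaction energy in electronic energy between the minima at the two ends of the path at B3LYP-D3(BJ)/def2-SVP in the gas phase that comes to -1.3 kcal/mol.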